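`c1cc([C:10]([CH:6]=[C:5]=[O:2])=[O:9])ccn1.FC(F)(F)[CH:4]=[O:3]`

As drawn, a pyridine ring sits on the ketone carbon C10, joined through the ring carbon opposite its nitrogen, and a trifluoromethyl group sits on the aldehyde carbon C4: `c1cc([C:10]([CH:6]=[C:5]=[O:2])=[O:9])ccn1.FC(F)(F)[CH:4]=[O:3]>>FC(F)(F)[C@H:4]1[O:9][C:10](c2ccncc2)=[CH:6][C:5](=[O:2])[O:3]1`. As drawn, from left to right, this step is a [4+2] cycloaddition of an alpha-oxoketene with a carbonyl compound to a 1,3-dioxin-4-one. In the oxoketene, C10 holds the ketone oxygen O9 and the pyridine ring. C6 bears one hydrogen and links C10 to the ketene carbon C5, which carries O2 and no hydrogen. The atoms O9, C10, C6 and C5 make up an open chain of four atoms, with a reacting atom at each end: O9 at one, C5 at the other. The second molecule is trifluoroacetaldehyde. Its carbon C4 carries one hydrogen, the trifluoromethyl group and the carbonyl oxygen O3, and this carbon and oxygen supply the two remaining atoms of the new ring. Two bonds form: O9-C4 joins the ketone oxygen to the aldehyde carbon, and C5-O3 joins the ketene carbon to the aldehyde oxygen. Within the two molecules, O9-C10 drops to a single bond, C6-C5 drops to a single bond and C4-O3 drops to a single bond, while C10-C6 rises to a double bond. No atom in the drawn structures bears a formal charge. The product holds a new six-membered ring of four carbons and two oxygens. In it, C4 is a stereocentre, drawn with one configuration and bearing two ring oxygens, its hydrogen and the trifluoromethyl group, and C5 bears O2 as a carbonyl oxygen outside the ring. Barriers from the complex of the two partners, in electronic energy, in the gas phase, on geometries optimised at B3LYP-D3(BJ)/def2-SVP. Counted from the separated molecules this step's barrier at B3LYP-D3(BJ)/def2-SVP is negative, -4.9 kcal/mol: the two first bind to a complex 8.8 kcal/mol below them, and the saddle point still lies below where they started; so the barriers here count from that complex. The depth of the complex is no sharp number here: in a double-zeta basis close partners borrow each other's basis functions, and that lowers both the complex and the transition state by a few kcal/mol against the separated molecules. This step's barrier is 3.9 kcal/mol at B3LYP-D3(BJ)/def2-SVP and 7.2 kcal/mol at ωB97M-V/def2-TZVP: it moves by +3.3 kcal/mol. Among the 248 steps of its class computed alike the median move is +3.2 kcal/mol; between +2.1 kcal/mol and +3.8 kcal/mol lie eight of ten: this step lies inside that span. What to allow for on a next step of this class computed alike: 1.1 kcal/mol around the barrier at B3LYP-D3(BJ)/def2-SVP with the class's median added, as in eight of ten or more of these steps. This step's own sum, 7.1 kcal/mol, misses its barrier at ωB97M-V/def2-TZVP by 0.1 kcal/mol: within the allowance; with nothing added the two barriers lie 3.3 kcal/mol apart; this step is itself among the 248 steps counted.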